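`O=[C:8]([OH:2])[C:6](O)(O)C[CH:7]=[O:4]`

The atoms that matter here make a ring of six at the transition state: C6, C8, O2, H2, O4 and C7. Walk round it in the starting material `O=[C:8]([OH:2])[C:6](O)(O)C[CH:7]=[O:4]`. C6 is the carbon that bears two hydroxyl groups, and it carries the acid carbon C8. C8 holds the acid oxygen O2, and O2 holds the proton H2. On the other side, C6 is linked through a methylene group to the aldehyde carbon C7, whose carbonyl oxygen is O4.

The products are `O[C:6]1(O)C[CH:7]1[OH:4]` and `O=[C:8]=[O:2]`. Reading one drawing against the other gives the list of changes. C6-C8 breaks, which sets the acid group free as carbon dioxide. O2-H2 breaks and O4-H2 forms, so the acid proton ends up on what was the aldehyde oxygen. C6-C7 forms, and with the methylene group between these two carbons this closes a three-membered carbon ring. C8-O2 rises to a double bond, and C7-O4 drops to a single bond.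

That leaves several things open. Where on the path does the transition state lie? How far has each of the four made or broken bonds come there? How high is the climb?

Two conventions come before any figure. For the energies, unless something else is named, an energy here is an electronic energy at B3LYP-D3(BJ)/def2-SVP in the gas phase, and a barrier is counted from the minimum at the reactant end of the path. For the bonding, the charges are IAO charges and the bond orders are of Wiberg's kind, in the IAO basis.

The place to look on the way up is the proton H2 between its two oxygens, along with the two bonds at C6. In the calculation, at 26% of the stretch of the path in which the bonds change the electronic energy at B3LYP-D3(BJ)/def2-SVP in the gas phase is 51.7 kcal/mol above the minimum at the reactant end of the path, with C6-C7 at 2.10 Å (bond order 0.20), O4-H2 at 1.20 Å (0.41), C6-C8 at 2.10 Å (0.45), O2-H2 at 1.21 Å (0.44).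

The top of the path is close by: the transition state lies at 29% of the stretch of the path in which the bonds change. As a whole, the path has a single stage, and judged by how far the bond changes have come, the transition state is central.

How do the proton transfer and the ring closure compare at the top? On the proton's two bonds, at the transition state, O4-H2 and O2-H2 are about equally far along. Set against the new carbon-carbon bond, O2-H2 is further along than C6-C7 at the transition state.

The same bonds can be placed by the point where each stands midway. For the acid carbon's departure, C6-C8 reaches half of its change at 27% of the stretch of the path in which the bonds change. For the closing ring, C6-C7 reaches half of its change at 56% of that stretch.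

Now the height. The computed path has a barrier of 52.5 kcal/mol in electronic energy above the minimum at the reactant end of the path at B3LYP-D3(BJ)/def2-SVP in the gas phase. An energy taken on the same geometries with the second method gives a barrier of 58.7 kcal/mol in electronic energy above the minimum at the reactant end of the path at ωB97M-V/def2-TZVP//B3LYP-D3(BJ)/def2-SVP in the gas phase.

What remains on the product side is the distance between C6 and C7, and the gap between C6 and the departing carbon dioxide. Here at 76% of the stretch of the path in which the bonds change the electronic energy at B3LYP-D3(BJ)/def2-SVP in the gas phase is 38.4 kcal/mol above the minimum at the reactant end of the path, with C6-C7 at 1.73 Å (bond order 0.68), O4-H2 at 0.97 Å (0.79), C6-C8 at 2.58 Å (0.06), O2-H2 at 1.78 Å (0.07).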